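How high is the barrier to turning the amide group of this pyrazole compound? The molecule is drawn here: `c1c(F)ccc(c1)-c1[c:4]([c:1]([n:7]n1C)[C:5](=[O:8])[NH:2][c:6]1nc(C(F)(F)F)ccc1)C`. No bond forms or breaks: this is a rotation around the bond from carbon to nitrogen in an N-aryl amide. The moving part is C5-N2, the link between the two ring systems. On one side stands the carbonyl carbon C5, which bears O8 and is bonded to the pyrazole carbon C1. On the other stands N2, which bears H2 and the pyridine carbon C6. A neural network potential named OrbMol v2 gave the geometries and energies. In the pyrazole ring, C1 sits between the ring nitrogen N7 and C4, and C4 carries a methyl group. Further round the ring come a carbon bearing a fluorophenyl group and a nitrogen bearing a methyl group. The pyridine ring carries a trifluoromethyl group on the far side of its ring nitrogen from C6. The drawing leaves several matters open. Which of C6 and H2 faces O8 at each end of the turn? What happens to the bonds C5-N2 and C5-O8 along the way, and does N2 stay in one plane or fold? Does the contact between H2 and N7 survive, and does the carbonyl group tilt against the pyrazole ring? C6 and H2 trade places: C6 is on the side of O8 in the form it leaves, H2 in the form it reaches. At the saddle point the dihedral angle O8-C5-N2-H2 comes to 74°; it is about 180° in the form it leaves and about 15° in the form it reaches. The torsion O8-C5-N2-C6 runs from about 0° through -70° at the saddle to about -160°. At the saddle point C6 and H2 straddle the carbonyl plane and lean toward O8. The sum of the three bond angles at N2 goes from 360° in the form it leaves to about 350° at the saddle and to 360° in the form it reaches. In the form it leaves C5-N2 is 1.37 Å, at the saddle point 1.44 Å, in the form it reaches 1.38 Å. At the transition state C5-O8 is 1.21 Å; it is 1.22 Å in the form it leaves and 1.22 Å in the form it reaches. At the saddle point the contact H2···N7 is 3.4 Å; it is 2.2 Å in the form it leaves and 3.8 Å in the form it reaches. The potential aims to copy ωB97M-V/def2-TZVPD. The tilt about C1-C5, counted from flat, is about 5° in the form it leaves, about 0° in the transition structure and about 30° in the form it reaches. Barriers start from the starting form, in gas-phase electronic energy. The turn passes over a barrier of 18.3 kcal/mol. The barrier rests on a single starting conformer. The end lies 8.7 kcal/mol above the start, which leaves a return barrier of 9.6 kcal/mol. Just one of the two paths over the top was calculated.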